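What does the forecaster have in front of it? It has the structures, the bonds that change, the level, the medium and the question. It has no number from the calculation. We put the step on the board in that same form: `C[C:6]1=[C:2](c2c(F)c(F)c(F)c(F)c2F)[CH2:4]S[CH2:7]1>>C[c:6]1[c:2](-c2c(F)c(F)c(F)c(F)c2F)[cH:4]s[cH:7]1.[H][H]`.

As drawn, from left to right, this step is a loss of dihydrogen from a five-membered ring (a 1,4-elimination across the ring).

Let us read the drawing slowly. The ring of the reactant has five members. Going round it we meet the sulfur, C4, C2, C6 and C7. C4 and C7 are the two methylene carbons, one on each side of the sulfur. C2 and C6 share the double bond; C2 bears the pentafluorophenyl group and C6 the methyl group. H4 leaves C4 and H7 leaves C7, so H4-C4 and C7-H7 break and H4-H7 forms. In the drawn product C2-C6 drops to a single bond, while C4-C2 and C6-C7 rise to double bonds.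

Take the height of the climb. The forecaster reasoned that two strong carbon-hydrogen bonds must go, and that the new bond would pay back only in part at the saddle point. The forecaster judged that the methyl group and the pentafluorophenyl group would matter only at the margins. The forecaster reasoned that the small ring and the aromatic product should bring the barrier somewhat under that of an unactivated diene.

Then the geometry at the saddle point. The forecaster pictured the two carbon-hydrogen bonds there as stretched but unbroken. It expected the hydrogen-hydrogen distance to be close to its final value and still elongated. The forecaster concluded from the forming and breaking bonds that the saddle point should lie roughly midway between reactant and product, in a central position.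

Now we let the calculation speak. Energies are given in free energy (low modes after Grimme, 1 atm) at ωB97M-V/def2-TZVP//B3LYP-D3(BJ)/def2-SVP in the gas phase and a barrier is counted from the minimum at the reactant end of the path, unless something else is named. The climb comes out as a 59.6 kcal/mol barrier above the minimum at the reactant end of the path, in free energy (low modes after Grimme, 1 atm) at ωB97M-V/def2-TZVP//B3LYP-D3(BJ)/def2-SVP in the gas phase. The blind forecast of 48.0 kcal/mol for the barrier in free energy (low modes after Grimme, 1 atm) above the minimum at the reactant end of the path at ωB97M-V/def2-TZVP//B3LYP-D3(BJ)/def2-SVP in the gas phase proved 11.6 kcal/mol too low. For the step as a whole the calculation has a 7.2 kcal/mol reaction energy between the minima at the two ends of the path, in free energy (low modes after Grimme, 1 atm) at ωB97M-V/def2-TZVP//B3LYP-D3(BJ)/def2-SVP in the gas phase.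

The saddle point itself has a single imaginary frequency of 1503i cm-1. The path runs in one stage.

We go back to the start for a moment. The two bonds that must break begin at an H4-C4 distance of 1.10 Å at the reactant end of the path and a C7-H7 distance of 1.10 Å. At the other end the departing molecule stands at an H4-H7 distance of 0.76 Å at the product end of the path. Between those ends lies the saddle point. Its geometry has an H4-H7 distance of 1.03 Å at the transition state. The forecast of 1.00 Å for H4-H7 proved 0.03 Å too short, which counts as a hit. On the side of C4 the optimised structure has an H4-C4 distance of 1.53 Å. The forecast of 1.48 Å for H4-C4 proved 0.05 Å too short, which counts as a hit. The bond on the other side of the sulfur is C7-H7. H4-C4 at the transition state, 1.53 Å, and C7-H7, 1.55 Å, are about the same.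

How far have these bonds come? The charges are IAO charges and the bond orders are of Wiberg's kind, in the IAO basis, at B3LYP-D3(BJ)/def2-SVP. The saddle point shows an H4-H7 bond order of 0.45 at the transition state, an H4-C4 bond order of 0.45 and a C7-H7 bond order of 0.44. In the ring we find a C4-C2 bond order of 1.23, a C6-C7 bond order of 1.26 and a C2-C6 bond order of 1.51. On the two departing hydrogens we read H4 with a charge of 0.15 e at the reactant end of the path and H7 with a charge of 0.14 e. At the saddle point these two atoms have H4 with a charge of 0.01 e at the transition state and H7 with a charge of 0.01 e.

Now the motion across the saddle. Of the stretching of the three forming and breaking bonds in the imaginary mode, H4-H7 makes up 48%. Of the stretching of the three forming and breaking bonds in the imaginary mode, H4-C4 makes up 26%, and of the stretching of the three forming and breaking bonds in the imaginary mode, C7-H7 makes up 27%. Along the path C7-H7 and H4-C4 change together.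

Last, the progress of each bond. H4-H7 has covered 45% of the way to its product bond order at the transition state. H4-C4 has covered 51% of the way to its product bond order, and C7-H7 has covered 53% of the way to its product bond order. At the transition state, C7-H7 and H4-C4 are about equally far along. We also note a synchronicity of 0.95 at the transition state. The three forming and breaking bonds have made 50% of their change in bond order on average at the transition state. The blind forecast that the transition state would be central holds: the saddle point is central.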